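`CCOC(=O)[C:5]#[N+:8][O-:4].Fc1cc(F)cc([C:9]#[N:6])c1`

The ring in which the bonds change has five atoms, O4, N8, C5, N6 and C9, and this reaction closes it: `CCOC(=O)[C:5]#[N+:8][O-:4].Fc1cc(F)cc([C:9]#[N:6])c1>>CCOC(=O)[c:5]1[n:8][o:4][c:9](-c2cc(F)cc(F)c2)[n:6]1`. The step drawn here, read from left to right, is a 1,3-dipolar cycloaddition of a nitrile oxide to a cyano group. Partner A is `CCOC(=O)[C:5]#[N+:8][O-:4]`, which bears O4, C5 and N8, and partner B is `[N:6]#[C:9]c1cc(F)cc(F)c1`, which bears N6 and C9.

Start with what the drawing demands. Two bonds have to form: C5-N6 and O4-C9. Nothing has to leave, and every atom of both molecules ends up in the product. In partner A, C5 carries the ester group and is triple-bonded to N8, and N8 holds O4; the formal plus sits on N8 and the formal minus on O4. In partner B, C9 is triple-bonded to N6 and carries the phenyl ring with its two fluorines. The ester group therefore stands on one ring atom and the fluorinated ring on another, with both of those atoms directly at the reacting centres.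

That leaves several open questions. Do the two new bonds close in one go, or does an intermediate lie on the way? Does one new bond run ahead of the other? Which partner gives up electrons, and which of the two pays for getting into shape?

Look at the saddle point first. The optimised structure has 2.00 Å for C5-N6 and 2.39 Å for O4-C9 at the transition state. The finished ring has a C5-N6 distance of 1.37 Å at the product end of the path and an O4-C9 distance of 1.35 Å. Along the path O4-C9 lags behind C5-N6. The charges are IAO charges and the bond orders are of Wiberg's kind, in the IAO basis, at B3LYP-D3(BJ)/def2-SVP. How far has each new bond come at that point? The bond order of O4-C9 at the transition state, 0.17, is smaller than that of C5-N6, 0.33. C5-N6 has made 27% of its change in bond order at the transition state, and O4-C9 has made 15% of its change in bond order. A synchronicity of 0.71 at the transition state goes with these figures. The bonds already present in the two partners carry a bond order of 1.42 for N8-O4 at the transition state, a bond order of 2.05 for C5-N8 and a bond order of 2.59 for N6-C9. The transition state is early, and along the path the bonds change in one stage.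

Now the electrons. Which way does charge move as the partners meet? Partner B has given up 0.05 e of charge at the transition state, and partner A has taken up 0.05 e of charge at the transition state. And the frontier orbitals? The gap from the HOMO of partner A to the LUMO of partner B at B3LYP-D3(BJ)/def2-SVP, 5.5 eV, is smaller than the gap from the HOMO of partner B to the LUMO of partner A at B3LYP-D3(BJ)/def2-SVP, 5.9 eV.

Next comes the energy. Unless something else is named, an energy here is an electronic energy at ωB97M-V/def2-TZVP on geometries from B3LYP-D3(BJ)/def2-SVP in the gas phase and a barrier is counted from the separated molecules. The climb comes out as a 14.1 kcal/mol barrier at ωB97M-V/def2-TZVP//B3LYP-D3(BJ)/def2-SVP in the gas phase, in electronic energy, above the separated molecules. What does it cost to bend each partner into its saddle-point shape, and what comes back from their contact? In the calculation, the 19.4 kcal/mol of electronic energy to distort partner A, the 3.2 kcal/mol of electronic energy to distort partner B and the electronic interaction energy of -12.4 kcal/mol between them add up to the barrier of 10.2 kcal/mol in electronic energy above the separated molecules at B3LYP-D3(BJ)/def2-SVP in the gas phase.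

Where does the step end? The five-membered ring lies at the end of the path, with a reaction energy of -61.5 kcal/mol at ωB97M-V/def2-TZVP//B3LYP-D3(BJ)/def2-SVP in the gas phase, in electronic energy, between the separate, relaxed molecules of the two sides.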